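Note to self, reading the structures. In `F[C:5]Cl` the carbene carbon C5 carries one fluorine and one chlorine and has only those two neighbours. In `C[SiH:7](C)c1ccccc1Cl` the silicon Si7 carries two methyl groups, a benzene ring and the hydrogen H7. H7 is the only hydrogen on Si7, and C5 has none on this side. The ring is six-membered and all carbon, and it bears a chlorine on the carbon next to the one bonded to Si7. That is a second chlorine, apart from the one on C5. With the labels on, the whole step is `F[C:5]Cl.C[SiH:7](C)c1ccccc1Cl>>C[Si:7](C)(c1ccccc1Cl)[C@@H:5](F)Cl`.

Now the bookkeeping. C5-Si7 forms, C5-H7 forms, and Si7-H7 breaks. Two bonds form and one breaks, and all three involve only C5, Si7 and H7. So H7 moves from silicon to carbon, and C5 goes from two neighbours to four: fluorine, chlorine, H7 and Si7. Si7 keeps four neighbours, with C5 in the place of H7. The four groups on C5 all differ, and the product is drawn with one configuration there. The bonds to the methyl groups, to the ring, to the fluorine and to both chlorines stay off the list of changes.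

The step drawn here, read from left to right, is an insertion of a singlet carbene into the Si-H bond of a hydrosilane.

Conventions for the numbers. Unless something else is named, barriers are counted from the complex of the two partners and given in electronic energy, in the gas phase, at B3LYP-D3(BJ)/def2-SVP. Bond orders are Wiberg bond orders in the IAO basis. The path has a single stage.

The atoms to watch are C5, Si7 and H7, with the three distances among them. At 2% of the stretch of the path in which the bonds change, the electronic energy at B3LYP-D3(BJ)/def2-SVP in the gas phase is 3.5 kcal/mol above the complex of the two partners, with C5-Si7 at 3.00 Å (bond order 0.06), C5-H7 at 2.33 Å (0.04), Si7-H7 at 1.49 Å (0.87).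

Where on this stretch does the transition state lie? The transition state is reached at 65% of the stretch of the path in which the bonds change.

How high is it? The calculation gives a 9.4 kcal/mol barrier at B3LYP-D3(BJ)/def2-SVP in the gas phase, in electronic energy, above the complex of the two partners. Beside it stands a 9.8 kcal/mol barrier at ωB97M-V/def2-TZVP//B3LYP-D3(BJ)/def2-SVP in the gas phase, in electronic energy, above the complex of the two partners.

And how far have the bond orders moved at that saddle point? At the transition state the three forming and breaking bonds stand, on average, at 39% of their change in bond order; under 40% counts as early and over 60% as late, so it is early; the per cent of the stretch measures something else, the place on the way.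

Where do C5-Si7, C5-H7 and Si7-H7 stand beyond the saddle point? At 75% of the stretch of the path in which the bonds change, the electronic energy at B3LYP-D3(BJ)/def2-SVP in the gas phase is 7.9 kcal/mol above the complex of the two partners, with C5-Si7 at 2.14 Å (bond order 0.48), C5-H7 at 1.49 Å (0.54), Si7-H7 at 1.64 Å (0.39). At 75% of that stretch the path is not yet at its end: the energy there lies 76.2 kcal/mol above the minimum at the product end of the path. The whole step has a reaction energy of -68.3 kcal/mol at B3LYP-D3(BJ)/def2-SVP in the gas phase, in electronic energy, between the minima at the two ends of the path.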